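What can be read from the structures alone? The step as drawn is `COC(=O)c1ccc([C@H:9]2[CH:8]=[CH:7][CH2:3][S@@:5](=O)[O:2]2)cc1>>COC(=O)c1ccc(/[CH:9]=[CH:8]/[CH:7]=[CH2:3])cc1.O=[S:5]=[O:2]`. The ring holds six atoms: C9, C8, C7, C3, S5 and O2. C9 carries the aryl ring with its ester group and is bonded to O2. C3 is a methylene group bonded to S5, and S5 also bears an oxygen outside the ring. C7 and C8 are joined by the ring's double bond. The step drawn here, read from left to right, is a retro-hetero-Diels-Alder loss of sulfur dioxide from a sultine to a diene.

Across the arrow, C3-S5 and C9-O2 break. C3-C7, C8-C9 and O2-S5 each rise to a double bond, and C7-C8 drops to a single bond. The drawing leaves the path open. Is there an intermediate between the two ends, or one barrier? The path has a single stage. Is the structure at the top a true saddle point? It has a single imaginary frequency of 339i cm-1.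

How long are the two breaking bonds there? The reactant ring has C3-S5 at 1.85 Å at the reactant end of the path and C9-O2 at 1.45 Å. The optimised saddle point has 2.18 Å for C3-S5 and 1.96 Å for C9-O2 at the transition state.

Lengths alone leave the bonding unmeasured, and a second measure is needed. By bond order is meant the Wiberg bond order in the IAO basis, by charge the IAO charge, at B3LYP-D3(BJ)/def2-SVP. How far has each breaking bond changed? C3-S5 stands at 45% of its change in bond order at the transition state, and C9-O2 stands at 57% of its change in bond order. How evenly is the change shared? The calculation gives a synchronicity of 0.88 at the transition state. What of the carbon chain at that point? It shows a C3-C7 bond order of 1.30 at the transition state, a C8-C9 bond order of 1.31 and a C7-C8 bond order of 1.53. Does charge gather on the oxygen leaving C9? O2 carries a charge of -0.57 e on O2 at the reactant end of the path, and the saddle point has a charge of -0.70 e on O2 at the transition state. Where between reactant and products does this structure lie? This is a central transition state.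

Only now comes the energy, and the convention has to be stated. What follows is electronic energy at ωB97M-V/def2-TZVP on geometries from B3LYP-D3(BJ)/def2-SVP in the gas phase wherever nothing else is named, with each barrier counted from the minimum at the reactant end of the path. How high is the climb? The calculation gives a barrier in electronic energy above the minimum at the reactant end of the path at ωB97M-V/def2-TZVP//B3LYP-D3(BJ)/def2-SVP in the gas phase that comes to 19.9 kcal/mol. And where does the step end? It ends with a 2.9 kcal/mol reaction energy in electronic energy between the minima at the two ends of the path at ωB97M-V/def2-TZVP//B3LYP-D3(BJ)/def2-SVP in the gas phase.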